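You asked me this: how high is the barrier of this step, when one saddle point can be quoted as several different numbers?

Begin with what sits where in `C[S:5][O:8][C@@H:6](C1CCCC1)[C:4]#[CH:1]>>C[S@@:5]([CH:1]=[C:4]=[CH:6]C1CCCC1)=[O:8]`. C6 carries a cyclopentyl group and one hydrogen, and it is bonded to O8 and to the alkyne carbon C4. C1, at the end of the triple bond, carries one hydrogen. S5 carries a methyl group and is bonded to O8. As drawn, C1-S5 forms and C6-O8 breaks. As drawn, from left to right, this step is a [2,3]-sigmatropic rearrangement of a propargylic sulfenate to an allenyl sulfoxide. The reacting atoms S5, O8, C6, C4 and C1 form a ring of five atoms at the transition state.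

The forecaster reasoned that the sulfur lone pair would reach across to C1. It thought that the oxygen would stay on sulfur and pay at once for the lost carbon-oxygen bond. The forecaster expected this step to be easy because everything would happen at once and no charge would need parking. For the whole step, one would expect the strong sulfoxide bond and the new carbon-sulfur bond to outweigh a weak sulfenate bond and a carbon-oxygen bond. The forecaster judged that the allene should cost something relative to the alkyne. It expected the step to run clearly downhill all the same.

For everything that comes next, the level is ωB97M-V/def2-TZVP//B3LYP-D3(BJ)/def2-SVP in the gas phase, the energies are given in electronic energy and a barrier is counted from the reactant at its lowest located minimum, unless something else is named. The calculation gives a barrier of 23.0 kcal/mol at ωB97M-V/def2-TZVP//B3LYP-D3(BJ)/def2-SVP in the gas phase, in electronic energy, above the reactant at its lowest located minimum. On the height of this climb, the blind forecast of 22.0 kcal/mol for the barrier in electronic energy above the reactant at its lowest located minimum at ωB97M-V/def2-TZVP//B3LYP-D3(BJ)/def2-SVP in the gas phase proved 1.0 kcal/mol too low, which counts as a hit.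

Bare electronic energy is where the ladder of kinds starts. Zero-point energy is the vibrational energy that every molecule keeps even in its lowest vibrational state. With that term included, the step has a barrier of 21.6 kcal/mol at ωB97M-V/def2-TZVP//B3LYP-D3(BJ)/def2-SVP in the gas phase, in electronic energy with zero-point energy, above the reactant at its lowest located minimum. Enthalpy comes next, with a barrier of 21.4 kcal/mol at ωB97M-V/def2-TZVP//B3LYP-D3(BJ)/def2-SVP in the gas phase, in enthalpy, above the reactant at its lowest located minimum. Moving on to free energy, we reach a barrier of 21.2 kcal/mol at ωB97M-V/def2-TZVP//B3LYP-D3(BJ)/def2-SVP in the gas phase, in free energy (harmonic, 1 atm), above the reactant at its lowest located minimum. The treatment of low modes is the next choice, and here the calculation has a barrier of 21.5 kcal/mol at ωB97M-V/def2-TZVP//B3LYP-D3(BJ)/def2-SVP in the gas phase, in free energy (low modes after Grimme, 1 atm), above the reactant at its lowest located minimum. The standard state is the final choice, and it brings a barrier of 21.2 kcal/mol at ωB97M-V/def2-TZVP//B3LYP-D3(BJ)/def2-SVP in the gas phase, in free energy (harmonic, 1 M), above the reactant at its lowest located minimum and a barrier of 21.5 kcal/mol at ωB97M-V/def2-TZVP//B3LYP-D3(BJ)/def2-SVP in the gas phase, in free energy (low modes after Grimme, 1 M), above the reactant at its lowest located minimum.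

Now the starting point of the count. The path itself begins at a minimum of its own, and from there the climb comes out as a barrier of 23.0 kcal/mol at ωB97M-V/def2-TZVP//B3LYP-D3(BJ)/def2-SVP in the gas phase, in electronic energy, above the minimum at the reactant end of the path.

Where does the step lead? It ends at the product `C[S@](=O)C=C=CC1CCCC1`. The path shows a -2.5 kcal/mol reaction energy at ωB97M-V/def2-TZVP//B3LYP-D3(BJ)/def2-SVP in the gas phase, in electronic energy, between the minima at the two ends of the path. The geometry method alone has a 5.8 kcal/mol reaction energy at B3LYP-D3(BJ)/def2-SVP in the gas phase, in electronic energy, between the minima at the two ends of the path. Reactant and product show a -4.1 kcal/mol reaction energy at ωB97M-V/def2-TZVP//B3LYP-D3(BJ)/def2-SVP in the gas phase, in electronic energy, between the reactant and the product, each at its lowest located minimum. The blind forecast of -20.0 kcal/mol for the reaction energy in electronic energy between the reactant and the product, each at its lowest located minimum at ωB97M-V/def2-TZVP//B3LYP-D3(BJ)/def2-SVP in the gas phase proved 15.9 kcal/mol too low.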